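`C=C[C:1]#[N+:8][O-:4].CC[C:3](C)=[CH2:7]`

Which bonds have to be made, and which broken, among C1, C3, O4, C7 and N8 in `C=C[C:1]#[N+:8][O-:4].CC[C:3](C)=[CH2:7]>>C=C[C:1]1=[N:8][O:4][CH2:7][C@:3]1(C)CC`?

The step drawn here, read from left to right, is a 1,3-dipolar cycloaddition of a nitrile oxide to an alkene.

What are the two partners? The nitrile oxide `C=C[C:1]#[N+:8][O-:4]` is a linear run of C1, N8 and O4, with C1 triply bonded to N8, a formal positive charge on N8 and a formal negative charge on O4. The alkene `[CH2:7]=[C:3](C)CC` has its double bond between C3 and C7.

What sits at the reacting atoms? C1 carries a vinyl group. C3 carries a methyl group and an ethyl group, and C7 is a methylene end with two hydrogens.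

What is new on the product side? C1-C3 forms and O4-C7 forms, each new bond joining one end of the nitrile oxide to one end of the alkene double bond. The product `C=C[C:1]1=[N:8][O:4][CH2:7][C@:3]1(C)CC` is one neutral molecule with a ring of five atoms. That ring runs from C1 through N8, O4, C7 and C3 back to C1, and C3 is drawn with a defined configuration.

What is gone? No pair of atoms comes apart. The formal charges on N8 and O4 are gone. C3-C7 drops to a single bond, and C1-N8, triple in the nitrile oxide, stands as a double bond in the product.

The two levels differ in how the energy is computed, not in the structures: the geometries are those of B3LYP-D3(BJ)/def2-SVP; by reaction energy is meant the difference between the separate, relaxed molecules of the two sides; the comparison is of electronic energies in the gas phase. This step's reaction energy reads -32.0 kcal/mol at B3LYP/def2-SVP and -40.9 kcal/mol at B3LYP-D3(BJ)/def2-SVP, a shift of -8.9 kcal/mol. For this class (1,539 counted steps), the same change of level shifts the reaction energy by -7.3 kcal/mol in the median, by -8.8 kcal/mol to -5.9 kcal/mol in eight of ten; this step, one of those counted, lies under that span. For a further step of this class, take 7.3 kcal/mol off the value at B3LYP/def2-SVP, and the result estimates that step's reaction energy at B3LYP-D3(BJ)/def2-SVP, usually to within 1.5 kcal/mol, as far as that span reaches from the median; the margin is on the shift between the two levels alone, not on how accurate either level is. This step by the rule: -32.0 kcal/mol less 7.3 kcal/mol comes to -39.3 kcal/mol; the value computed at B3LYP-D3(BJ)/def2-SVP is -40.9 kcal/mol; the two values lie 1.6 kcal/mol apart, outside the margin.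

How often such an estimate holds was counted on some computed cases of the class; for further cases it may hold less often.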